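`[c:4]1(-[c:1]2[cH:5]c(NC(=O)Nc3ccc(cc3)F)cc[c:10]2[O:9]C)[n:8](nc[c:6]1[Br:12])[CH:11](C)[CH3:2]`

Begin with the neighbours of the bond C1-C4, which joins a six-membered ring to a five-membered pyrazole ring in this urea: `[c:4]1(-[c:1]2[cH:5]c(NC(=O)Nc3ccc(cc3)F)cc[c:10]2[O:9]C)[n:8](nc[c:6]1[Br:12])[CH:11](C)[CH3:2]`

Next to the axis, C10 bears a methoxy group, C5 bears a hydrogen, C6 bears a bromine and N8 bears a branched alkyl carbon. What moves here? No bond forms or breaks: this is a turn about the bond that joins two aromatic rings, by way of the flat form. Going through the plane brings C10 past N8 and C5 past C6. OrbMol v2 (a neural network potential) supplied the energies and structures.

The forecaster worked from the drawing alone and judged that the bromine and the isopropyl group left little room for the rings to lie flat, and that the small gain from conjugation could not compete, though the lone hydrogen on C5 allowed some departure from a right angle. Forcing the rings flat in this sense, the forecaster reasoned, would press O9 against the isopropyl group and H5 against Br12 at the same moment. Several relaxations seemed likely to soften this: the methoxy methyl would stay pointed away from the junction, the isopropyl group would turn its methine H11 toward O9 with its methyl groups straddling the ring plane, and the five-membered ring would splay its substituents outward. The forecaster also looked for C1-C4 to stretch and for both rings to bend and pucker. Even so, both contacts had to be taken together, and the forecaster settled on a substantial barrier, though one below that of fully locked systems. The distant urea and fluorophenyl arm was given no real part.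

What did the calculation find? The twist about C1-C4 passes from about 60° in the starting form to 1° at the top of the barrier and to about 60° in the final form. The torsion angle C10-C1-C4-C6 is -179° at the top of the barrier. C1-C4 passes from 1.47 Å in the starting form to 1.51 Å at the top of the barrier and to 1.47 Å in the final form. The angle C10-C1-C4 runs from 122° in the starting form to 130° at the top of the barrier and to 122° in the final form. On the edge where C10 faces N8, the closest contact at the top of the barrier is O9···H11 at 1.97 Å. On the edge where C5 faces C6, the closest contact at the top of the barrier is H5···Br12 at 2.30 Å. The group joined through N8-C11 turns as well, and the dihedral angle C4-N8-C11-C2 is -81° at the top of the barrier.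

Gas-phase electronic energy is meant, counted from the first minimum, unless said otherwise. The path passes through a saddle point 20.0 kcal/mol above the start in electronic energy. The path was followed from a single starting conformer. The same passage carries a barrier of 21.4 kcal/mol in free energy at 298 K, low modes after Grimme. And where does the path end? The end minus the start comes to 0.2 kcal/mol in electronic energy, and the two count as level, and in free energy at 298 K the end lies at 0.3 kcal/mol against the start. The potential mimics ωB97M-V/def2-TZVPD.

How did the forecast fare? The forecast of 18.0 kcal/mol for the barrier in electronic energy proved 2.0 kcal/mol too low. For the twist at the start the forecast stood at 72°, about 12° too wide. Only this passage was computed, not the one that brings C10 past C6.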